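Let's begin with the groups you can read off the drawing: `C[n:6]1[n:1][n:7][c:2](-c2cccc(Cl)c2)[n:9]1>>C[N-:6][N+:9]#[C:2]c1cccc(Cl)c1.[N:1]#[N:7]`. What sits on the reacting atoms? N6 carries a methyl group, and C2 carries a phenyl ring with a chlorine in the meta position. The step drawn here, read from left to right, is a loss of dinitrogen from a 2-substituted tetrazole to a nitrile imine. What do you have on the left, then? One molecule, a five-membered ring of four nitrogens and one carbon, with no formal charge anywhere. Read round it and you meet N6, N1, N7, C2 and N9, and then N6 again. Which bonds are gone on the right? C2-N7 breaks and N6-N1 breaks. Which bonds are new? None joins a pair of atoms that was apart on the left. What do you have on the right? Two molecules. N1 and N7 make up dinitrogen, and N1-N7 is drawn there as a triple bond. The other molecule is an open chain with N9 in the middle, between N6 and C2. You see C2-N9 drawn as a triple bond, N6 with a negative formal charge and N9 with a positive one, and the chain is neutral as a whole. The energies are electronic, in the gas phase; both levels are run on one set of geometries, from B3LYP-D3(BJ)/def2-SVP; a reaction energy is the difference between the separate, relaxed molecules of the two sides. From M06-2X/def2-TZVP to ωB97M-V/def2-TZVP this step's reaction energy goes from 25.8 kcal/mol to 29.0 kcal/mol: the reaction energy shifts by +3.2 kcal/mol. In this class, with 274 steps counted, the shift has its median at +3.6 kcal/mol; +3.0 kcal/mol to +5.4 kcal/mol holds eight of ten; this step, one of those counted, lies inside that span. For a further step of this class, its reaction energy at M06-2X/def2-TZVP plus 3.6 kcal/mol stands for the one at ωB97M-V/def2-TZVP, give or take 1.8 kcal/mol, as far as that span reaches from the median; the margin is on the shift between the two levels alone, not on how accurate either level is. Applied to this step, the rule turns 25.8 kcal/mol into 29.4 kcal/mol (plus 3.6 kcal/mol); the value computed at ωB97M-V/def2-TZVP is 29.0 kcal/mol; the two values lie 0.4 kcal/mol apart, inside the margin.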